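`[CH2:3]=[S+:5][O-:6].CN(C)C(=O)[C:7]#[CH:1]`

On the alkyne partner the dimethylamide group sits on C7, attached through its carbonyl carbon, and C1 at the other end of the triple bond carries one hydrogen. On the other partner C3 is a plain methylene end, double-bonded to S5; S5 bears a formal plus charge and O6, attached to sulfur, a formal minus charge. The whole change as drawn is `[CH2:3]=[S+:5][O-:6].CN(C)C(=O)[C:7]#[CH:1]>>CN(C)C(=O)[C:7]1=[CH:1][O:6][S:5][CH2:3]1`.

Walk round the product atom by atom. C3 is now bonded to C7, and O6 is bonded to C1. S5 still stands between C3 and O6, so the three atoms of the sulfur partner span the two alkyne carbons and a five-membered ring closes. The amide group stays outside that ring, on C7, and C1 keeps its hydrogen on the ring double bond. The formal charges are gone: S5 and O6 are neutral as drawn. Two bonds form, C3-C7 and O6-C1, in the same step. C3-S5 drops to a single bond, and C7-C1 drops to a double bond. S5-O6 is drawn single on both sides. So the carbon end of the sulfur partner goes to the alkyne carbon with the amide, and the oxygen end goes to the alkyne carbon with the hydrogen. At the transition state the reacting atoms form a ring of five atoms.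

No structure was relaxed in a solvent: each number there rests on single points at the gas-phase geometries and is set against the gas phase; energies are electronic, at B3LYP-D3(BJ)/def2-SVP, the barrier counted from the complex of the two partners; 0.5 kcal/mol or less counts as about the same. For this pairing, the calculation finds a barrier of 18.4 kcal/mol in the gas phase. The new ring holds one oxygen, one sulfur and three carbons. For acetonitrile, the conductor-like model lowers the barrier by 0.9 kcal/mol; SMD lowers it by 2.0 kcal/mol. C7 carries the dimethylamide group in the reactant and in the product alike. For toluene, the conductor-like model lowers the barrier by 0.5 kcal/mol; SMD lowers it by 1.5 kcal/mol: the first counts as about the same as in the gas phase. The methylene end at C3 keeps both of its hydrogens in the product. In the conductor-like model the barrier comes out about the same in acetonitrile and in toluene: 0.4 kcal/mol apart. The amide nitrogen keeps its two methyl groups throughout the drawing. By charge is meant the IAO charge. The labelled atoms are C3, S5 and O6 of the sulfur partner and C7 and C1 of the alkyne, and at them C3-C7 and O6-C1 form, C3-S5 drops to a single bond and C7-C1 drops to a double bond. At the transition state the labelled atoms bear 0.45 e less charge, signs aside, than at the reactant end of the path. Of every 100 steps computed alike whose labelled atoms bear over 0.10 e less charge, signs aside, at the transition state, acetonitrile in the conductor-like model lowers the barrier in 30, leaves it about the same in 35 and raises it in 35: this step is one of the 30 with the lower barrier; in SMD acetonitrile lowers this step's barrier.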